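In the imine `COC/[N:5]=[CH:4]/c1ccccc1`, the nitrogen N5 carries a methoxymethyl group, while the carbon C4 carries a phenyl ring and one hydrogen. In `N#CC/[N:5]=[CH:4]/c1ccccc1`, the same nitrogen carries a cyanomethyl group instead. In both, a methylene carbon joins N5 to the rest of the group, an ether oxygen in one member and a cyano group in the other. The partner in both is methanol, `CO`.

What happens to these molecules? The first member runs as `[CH3:9][OH:1].COC/[N:5]=[CH:4]/c1ccccc1>>[CH2:9]=[O:1].COC[NH:5][CH2:4]c1ccccc1`. H9-C9 and O1-H1 break, H9-C4 and H1-N5 form, C4-N5 drops to a single bond and C9-O1 rises to a double bond. The group that differs therefore stands on an atom that gains a bond.

What should this change do to the barrier? The forecaster reasoned that the hydride-like passage of H9 from C9 to C4 would be the demanding part of the transfer. It thought that the barrier would respond mainly to how readily C4 would accept electron density. The forecaster argued that a cyano group acting through one saturated carbon should make C4 more electrophilic and should stabilize negative charge arriving on N5. The forecaster expected the methoxymethyl group to leave the imine a poorer hydride acceptor. The forecaster assumed that the cyano group would make N5 less basic and that the proton part would not be the bottleneck. The forecaster expected the methylene carbon to weaken the effect. The forecaster concluded that the cyanomethyl member would have the lower barrier and put a figure on the gap.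

Energies are given in electronic energy at ωB97M-V/def2-TZVP//B3LYP-D3(BJ)/def2-SVP in the gas phase, unless something else is named, and a barrier is counted from the separated molecules. The blind forecast that the cyanomethyl member would have the lower barrier does not hold: the barrier in electronic energy above the separated molecules at ωB97M-V/def2-TZVP//B3LYP-D3(BJ)/def2-SVP in the gas phase for the methoxymethyl member, 30.7 kcal/mol, is lower than that for the cyanomethyl member, 32.0 kcal/mol. As to the size of the gap, the blind forecast of 2.0 kcal/mol for the gap by which the cyanomethyl member would lie below the other, both barriers taken in electronic energy above the separated molecules at ωB97M-V/def2-TZVP//B3LYP-D3(BJ)/def2-SVP in the gas phase, came out 3.3 kcal/mol too large. Going from one member to the other, the barrier in electronic energy above the separated molecules at ωB97M-V/def2-TZVP//B3LYP-D3(BJ)/def2-SVP in the gas phase of the cyanomethyl member lies 1.3 kcal/mol above that of the methoxymethyl member. The barrier in electronic energy above the separated molecules at B3LYP-D3(BJ)/def2-SVP in the gas phase for the cyanomethyl member, 21.6 kcal/mol, is higher than that for the methoxymethyl member, 20.5 kcal/mol.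

What do the two transition states look like, bond by bond? By bond order is meant the Wiberg bond order in the IAO basis, at B3LYP-D3(BJ)/def2-SVP. The methoxymethyl member shows H9-C4 at 1.53 Å and H1-N5 at 1.11 Å and H9-C9 at 1.28 Å and O1-H1 at 1.44 Å at the transition state of the methoxymethyl member. The cyanomethyl member shows H9-C4 at 1.49 Å and H1-N5 at 1.13 Å and H9-C9 at 1.29 Å and O1-H1 at 1.38 Å at the transition state of the cyanomethyl member. The transition state is central in both members.

Starting at N5, where the group sits, the two members are about the same in the H1-N5 distance, the H9-C9 distance, the mean share of their change in bond order that the four forming and breaking bonds have made and the synchronicity, all at the transition state. At the other end of H1, O1-H1 at the transition state of the cyanomethyl member, 1.38 Å, is shorter than that bond at the transition state of the methoxymethyl member, 1.44 Å. At C4, H9-C4 at the transition state of the methoxymethyl member, 1.53 Å, is longer than that bond at the transition state of the cyanomethyl member, 1.49 Å.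

How do the bonds stand within each member? At the transition state of the methoxymethyl member, H1-N5 is further along than H9-C4, and H9-C9 and H9-C4 are about equally far along at the transition state of the methoxymethyl member. At the transition state of the cyanomethyl member, H1-N5 is further along than H9-C4, and at the transition state of the cyanomethyl member, H9-C9 and H9-C4 are about equally far along. At the transition state of the methoxymethyl member, O1-H1 and H1-N5 are about equally far along, and at the transition state of the cyanomethyl member, O1-H1 and H1-N5 are about equally far along.

Where does the step end? Here the reaction energy in electronic energy between the separate, relaxed molecules of the two sides at ωB97M-V/def2-TZVP//B3LYP-D3(BJ)/def2-SVP in the gas phase for the methoxymethyl member, 0.6 kcal/mol, and that for the cyanomethyl member, 1.3 kcal/mol, are about the same.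

And the O1-H1 distance at the transition state, beside the barrier?

In this pair the lower barrier in electronic energy above the separated molecules at ωB97M-V/def2-TZVP//B3LYP-D3(BJ)/def2-SVP in the gas phase goes with the longer O1-H1 distance at the transition state.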